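`CO[C:6]1=[CH:9][CH:8]=[CH:2]C1.N#C[C:7]#[CH:4]`

Look at the ring of six reacting atoms at the saddle point, C6, C9, C8, C2, C4 and C7, and keep it in mind as you read the step: `CO[C:6]1=[CH:9][CH:8]=[CH:2]C1.N#C[C:7]#[CH:4]>>CO[C@@:6]12C[C@@H:2]([CH:8]=[CH:9]1)[CH:4]=[C:7]2C#N`. The step drawn here, read from left to right, is a Diels-Alder reaction with an alkyne as the dienophile.

What are the two molecules? On the left stands a cyclopentadiene, a five-membered carbon ring. Its diene runs through four of those carbons: C6 is double-bonded to C9, C9 is single-bonded to C8, and C8 is double-bonded to C2. The fifth ring atom is a methylene carbon, and it links C2 back to C6. Which atom of the diene carries a substituent? C6 does: it bears a methoxy group, while C9, C8 and C2 each bear one hydrogen. The partner is an open-chain molecule built on a carbon-carbon triple bond, C7-C4. C7 bears a cyano group, and C4 bears one hydrogen.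

Which bonds change? Two new carbon-carbon bonds form. C6-C7 joins the methoxy-bearing end of the diene to the cyano-bearing carbon of the triple bond, and C2-C4 joins the other end of the diene to the hydrogen-bearing carbon. Four bonds keep their atoms and change order. C9-C8 rises to a double bond. C6-C9 drops to a single bond, and so does C8-C2. C7-C4 drops to a double bond.

What is new in the product? It is a bicycle with C6 and C2 as bridgeheads, joined by three bridges: the methylene carbon, the double bond C9-C8 and the double bond C7-C4. C6 now bears its methoxy group and three ring carbons, and C2 bears its hydrogen and three ring carbons.

Both barriers count from the separated molecules, at B3LYP-D3(BJ)/def2-SVP, with geometries and harmonic frequencies of that level, as ideal gases at 298.15 K and 1 atm each; in this class two molecules meet at the saddle point. Added here are the changes in zero-point energy and thermal enthalpy and the entropy term, which is minus the temperature times the change in entropy. The barrier goes from 5.5 kcal/mol in electronic energy to 17.9 kcal/mol in free energy: by +12.4 kcal/mol. By itself the entropy term is +11.8 kcal/mol: two molecules that moved freely are one unit at the saddle point, and that motion is now vibration. 78 reactions of the class are counted: their median correction is +12.2 kcal/mol, and four of five run from +11.3 kcal/mol to +12.6 kcal/mol; here it lies inside that range. Adding 12.2 kcal/mol to the electronic barrier of each of these reactions gave the one in free energy to within 0.9 kcal/mol in at least four cases in five: the margin to keep. Here: 17.7 kcal/mol by the sum, 17.9 kcal/mol by the calculation: 0.2 kcal/mol apart, inside the margin. This step's electronic barrier is better taken from ωB97M-V/def2-TZVP, which on the same geometries gives 13.3 kcal/mol.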